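`[H]/N=[C:8]1\[C:3](N)=[CH:7]N[C:5]1=C`

Let us start with the ring of atoms in which the bonds change: at the saddle point the reacting atoms, C8, C3, C7 and C5, form a ring of four. We write the step out in full, `[H]/N=[C:8]1\[C:3](N)=[CH:7]N[C:5]1=C>>C=[C:5]1N[CH:7]1[C:3](N)=[C:8]=N`, and read it atom by atom.

The reactant `[H]/N=[C:8]1\[C:3](N)=[CH:7]N[C:5]1=C` is a five-membered ring. Going round it, we meet C8, C3, C7, the ring nitrogen and C5. C8 carries the exocyclic imine nitrogen, C3 carries the amino group, C7 carries a hydrogen, and C5 carries the exocyclic methylene group. The product `C=[C:5]1N[CH:7]1[C:3](N)=[C:8]=N` keeps the ring nitrogen between C5 and C7. C5-C7 forms, so these three atoms close a three-membered ring. C8-C5 breaks, and the five-membered ring is opened. C3 stays attached to C7 and now hangs outside the small ring. In the drawing C3-C7 drops to a single bond. C8-C3 rises to a double bond, and C8 ends up doubly bonded on both sides, to C3 and to its nitrogen.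

So two sigma bonds swap and one pi bond shifts, all within four carbon atoms. How high is the climb to such a saddle point? And how does that number move when we keep the structures and change the level of theory?

We fix our convention before any number goes on the board: unless something else is named, an energy here is an electronic energy at B3LYP-D3(BJ)/def2-SVP in the gas phase, and a barrier is counted from the minimum at the reactant end of the path. The geometries come from B3LYP-D3(BJ)/def2-SVP, and the other levels are single points on them.

For the climb, the calculation gives a barrier of 96.5 kcal/mol in electronic energy above the minimum at the reactant end of the path at B3LYP-D3(BJ)/def2-SVP in the gas phase. Two further functionals are on the board. The calculation gives a barrier of 93.7 kcal/mol in electronic energy above the minimum at the reactant end of the path at M06-2X/def2-TZVP//B3LYP-D3(BJ)/def2-SVP in the gas phase. Next it gives a barrier of 95.5 kcal/mol in electronic energy above the minimum at the reactant end of the path at ωB97M-V/def2-TZVP//B3LYP-D3(BJ)/def2-SVP in the gas phase.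

Now the product side. How does the opened, ring-contracted product stand against the reactant? The calculation gives a reaction energy of 58.5 kcal/mol in electronic energy between the minima at the two ends of the path at B3LYP-D3(BJ)/def2-SVP in the gas phase. Then comes a reaction energy of 51.5 kcal/mol in electronic energy between the minima at the two ends of the path at M06-2X/def2-TZVP//B3LYP-D3(BJ)/def2-SVP in the gas phase. The third value is a reaction energy of 53.7 kcal/mol in electronic energy between the minima at the two ends of the path at ωB97M-V/def2-TZVP//B3LYP-D3(BJ)/def2-SVP in the gas phase.

We come back to the barrier and set each level against the geometry's own. According to the calculation, going from B3LYP-D3(BJ)/def2-SVP to M06-2X/def2-TZVP//B3LYP-D3(BJ)/def2-SVP, in electronic energy in the gas phase, lowers the barrier, counted from the minimum at the reactant end of the path, by 2.7 kcal/mol. For the other functional, going from B3LYP-D3(BJ)/def2-SVP to ωB97M-V/def2-TZVP//B3LYP-D3(BJ)/def2-SVP, in electronic energy in the gas phase, moves the barrier, counted from the minimum at the reactant end of the path, by 0.9 kcal/mol, which counts as about the same.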